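In `Clc1cccc([N:1]=[N+:9]=[N-:7])c1.C[C:2](C)=[CH2:4]>>C[C:2]1(C)[N:7]=[N:9][N:1](c2cccc(Cl)c2)[CH2:4]1` the bonds to be made are N1-C4 and N7-C2. The bonds to be cut back, from double to single, are N1-N9 and C4-C2. As drawn, from left to right, this step is a 1,3-dipolar cycloaddition of an azide to an alkene.

Which atoms of the azide take part? All three nitrogens of its chain: N1, N9 and N7. As drawn, N1 is the nitrogen bonded to the aromatic ring, N9 is the middle nitrogen with a formal positive charge, and N7 is the terminal nitrogen with a formal negative charge. N1 is double-bonded to N9, and N9 is double-bonded to N7.

Which atoms of the alkene take part? The two carbons of its double bond, C2 and C4. C4 is a methylene end with two hydrogens. C2 carries two methyl groups and no hydrogen.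

What stands on the azide's reacting atoms? N1 carries a phenyl ring, and that ring has a chlorine on the carbon meta to the one bonded to N1. N9 and N7 carry no further group.

Which end goes to which? N1, with its aromatic ring, bonds to C4, the methylene end. N7, with no group on it, bonds to C2, the carbon with the two methyl groups. Both new bonds form in the same step. The chain of nitrogens and the two alkene carbons are then linked through C2, N7, N9, N1, C4 and back to C2, so a ring closes.

What becomes of the bonds already there? None breaks outright. N1-N9 drops to a single bond, and C4-C2 drops to a single bond. N7-N9 is drawn as a double bond on both sides of the arrow. The product carries no formal charge on N9 or N7.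

What surrounds each reacting atom in the product? C2 is bonded to two methyl groups, C4 and N7. C4 is bonded to two hydrogens, N1 and C2. N1 is bonded to the aromatic ring, N9 and C4.

Where do the reacting atoms stand between the two ends of the path? At the saddle point they form a ring of five atoms: N1, N9, N7, C2 and C4.

A bond's progress is the share made of its change in Wiberg bond order from end to end of the path; the energies, electronic, in the gas phase, at B3LYP-D3(BJ)/def2-SVP, count from the complex of the two partners. This step's barrier is 21.6 kcal/mol and its reaction energy -22.5 kcal/mol. The saddle point has N1-C4 at 2.18 Å (bond order 0.31) and N7-C2 at 2.14 Å (bond order 0.34). There the two forming bonds have come 34% of their way on the mean; in its class, 434 steps computed alike, the median is 35% and eight of ten lie between 26% and 39%: this step lies inside that span. Of these steps the half with a reaction energy of -21.0 kcal/mol or under has its saddle points at a median of 34%, the other half at 37%: in this class the bonds have come less far at the saddle points of the more downhill steps; this step is of the more downhill half. Three classes computed alike, in the order of their median reaction energies, each with that median and with the median of how far the bonds have come at its saddle points: 118 steps of the kind a 1,3-dipolar cycloaddition of a nitrile oxide to an alkyne: -76.2 kcal/mol, 18%; this step's own class, 434 steps: -21.0 kcal/mol, 35%; 67 steps of the kind a [1,7]-sigmatropic hydrogen shift: -3.7 kcal/mol, 49%. On a next step of this step's class allow for 9 points to either side of the class's median: eight of ten or more of its steps lie within that; less far the more downhill that next step is.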